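Read the drawing before anything else: `CC(C)(C)/[CH:8]=[N+:7](/C)[O-:2].FC[C:5]#[CH:1]>>CC(C)(C)[C@H:8]1[N:7](C)[O:2][C:5](CF)=[CH:1]1`. C8 carries a tert-butyl group and one hydrogen, and its neighbour N7 carries a methyl group and the oxygen O2, with a formal plus charge on N7 and a formal minus charge on O2. On the other partner C1 is the terminal carbon with its hydrogen, and C5 carries the fluoromethyl group. What must change? Two bonds form, C8-C1 and O2-C5, and C8-N7 drops to a single bond. The product holds a ring of five atoms: C8, N7, O2, C5 and C1.

As drawn, from left to right, this step is a 1,3-dipolar cycloaddition of a nitrone to an alkyne.

The forecaster reasoned that C8 must pyramidalize and bring its tert-butyl group into contact with the alkyne. The forecaster thought that this would raise the barrier somewhat. It reasoned that the fluoromethyl group on C5 should lower the alkyne orbitals a little. It expected a terminal alkyne to be less activated than an electron-poor alkene. The forecaster concluded that the barrier should lie somewhat above the middle of the range for additions of this kind. The forecaster expected a strongly negative reaction energy because two pi bonds would be traded for two sigma bonds. It expected the triple bond to relax to a ring double bond.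

How high is the saddle point, and what exactly does that question mean? Before any number, the level is ωB97M-V/def2-TZVP//B3LYP-D3(BJ)/def2-SVP in the gas phase, the energies are given in electronic energy and a barrier is counted from the separated molecules, unless something else is named. The calculation finds a 12.4 kcal/mol barrier at ωB97M-V/def2-TZVP//B3LYP-D3(BJ)/def2-SVP in the gas phase, in electronic energy, above the separated molecules. The blind forecast of 17.0 kcal/mol for the barrier in electronic energy above the separated molecules at ωB97M-V/def2-TZVP//B3LYP-D3(BJ)/def2-SVP in the gas phase lies 4.6 kcal/mol over the calculated value.

That figure describes a molecule at rest on a surface, so the next question concerns vibration. Zero-point energy is the vibrational energy that a molecule keeps even in its lowest state. With that term the saddle point stands at a 13.3 kcal/mol barrier at ωB97M-V/def2-TZVP//B3LYP-D3(BJ)/def2-SVP in the gas phase, in electronic energy with zero-point energy, above the separated molecules. Enthalpy comes next, with a 12.8 kcal/mol barrier at ωB97M-V/def2-TZVP//B3LYP-D3(BJ)/def2-SVP in the gas phase, in enthalpy, above the separated molecules. Free energy brings a 25.7 kcal/mol barrier at ωB97M-V/def2-TZVP//B3LYP-D3(BJ)/def2-SVP in the gas phase, in free energy (harmonic, 1 atm), above the separated molecules. What of the low modes? Their treatment after Grimme gives a 26.4 kcal/mol barrier at ωB97M-V/def2-TZVP//B3LYP-D3(BJ)/def2-SVP in the gas phase, in free energy (low modes after Grimme, 1 atm), above the separated molecules. The standard state is one more choice to check. The harmonic treatment then has a 23.8 kcal/mol barrier at ωB97M-V/def2-TZVP//B3LYP-D3(BJ)/def2-SVP in the gas phase, in free energy (harmonic, 1 M), above the separated molecules. The Grimme treatment has a 24.5 kcal/mol barrier at ωB97M-V/def2-TZVP//B3LYP-D3(BJ)/def2-SVP in the gas phase, in free energy (low modes after Grimme, 1 M), above the separated molecules.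

From where should the count start? The two partners also form a complex, and that minimum is a zero of its own. Counting from it, the calculation has an 18.8 kcal/mol barrier at ωB97M-V/def2-TZVP//B3LYP-D3(BJ)/def2-SVP in the gas phase, in electronic energy, above the complex of the two partners. The same zero in free energy carries a 21.6 kcal/mol barrier at ωB97M-V/def2-TZVP//B3LYP-D3(BJ)/def2-SVP in the gas phase, in free energy (harmonic, 1 atm), above the complex of the two partners.

Where does the step lead? The step has a reaction energy of -54.2 kcal/mol at ωB97M-V/def2-TZVP//B3LYP-D3(BJ)/def2-SVP in the gas phase, in electronic energy, between the separate, relaxed molecules of the two sides. The blind forecast of -40.0 kcal/mol for the reaction energy in electronic energy between the separate, relaxed molecules of the two sides at ωB97M-V/def2-TZVP//B3LYP-D3(BJ)/def2-SVP in the gas phase lies 14.2 kcal/mol over the calculated value. The path has a reaction energy of -47.7 kcal/mol at ωB97M-V/def2-TZVP//B3LYP-D3(BJ)/def2-SVP in the gas phase, in electronic energy, between the minima at the two ends of the path. The geometry method has a reaction energy of -45.1 kcal/mol at B3LYP-D3(BJ)/def2-SVP in the gas phase, in electronic energy, between the minima at the two ends of the path.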